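Let's put the step on the board: `C/[CH:5]=[CH:2]/[N-:3][N+:4]#[C:1]c1ccccc1F>>C[C@H:5]1[CH:2]=[N:3][N:4]=[C:1]1c1ccccc1F`. We read the left side from one end of the chain to the other. C5 carries a methyl group and is double-bonded to C2, and C2 is bonded to N3, which bears the formal negative charge. N4 bears the formal positive charge and is triple-bonded to C1, and C1 carries a phenyl ring with a fluorine on the ring carbon next to the point of attachment. So the two ends of the chain are C5, with its methyl group, and C1, with its aryl ring. On the right side those two atoms are joined: C1-C5 is the new bond, N3-C2 rises to a double bond, C1-N4 drops to a double bond and C2-C5 drops to a single bond. The product holds a five-membered ring with two adjacent nitrogens.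

As drawn, from left to right, this step is a 1,5-electrocyclisation of an N-vinyl nitrile imine.

What do we mean when we say the barrier of this step? How high is it, and how far does that number move when we change the kind of energy or the method while the saddle point stays where it is?

We need a convention on the board first: unless something else is named, an energy here is an electronic energy at ωB97M-V/def2-TZVP on geometries from B3LYP-D3(BJ)/def2-SVP in the gas phase and a barrier is counted from the reactant at its lowest located minimum. For this saddle point, the calculation gives a 13.6 kcal/mol barrier at ωB97M-V/def2-TZVP//B3LYP-D3(BJ)/def2-SVP in the gas phase, in electronic energy, above the reactant at its lowest located minimum.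

Now we walk through the kinds of energy. With zero-point energy in the count, we write a 12.9 kcal/mol barrier at ωB97M-V/def2-TZVP//B3LYP-D3(BJ)/def2-SVP in the gas phase, in electronic energy with zero-point energy, above the reactant at its lowest located minimum. Enthalpy comes next, with a 12.2 kcal/mol barrier at ωB97M-V/def2-TZVP//B3LYP-D3(BJ)/def2-SVP in the gas phase, in enthalpy, above the reactant at its lowest located minimum.

The free energy of activation is the gap in Gibbs energy between the saddle point and the reactant minimum, that is, the enthalpy of activation minus the temperature times the entropy of activation. Here we have a 14.5 kcal/mol barrier at ωB97M-V/def2-TZVP//B3LYP-D3(BJ)/def2-SVP in the gas phase, in free energy (harmonic, 1 atm), above the reactant at its lowest located minimum. Changing the standard state brings a 14.5 kcal/mol barrier at ωB97M-V/def2-TZVP//B3LYP-D3(BJ)/def2-SVP in the gas phase, in free energy (harmonic, 1 M), above the reactant at its lowest located minimum. Turning to the low modes, we note a 13.9 kcal/mol barrier at ωB97M-V/def2-TZVP//B3LYP-D3(BJ)/def2-SVP in the gas phase, in free energy (low modes after Grimme, 1 atm), above the reactant at its lowest located minimum. The other standard state then brings a 13.9 kcal/mol barrier at ωB97M-V/def2-TZVP//B3LYP-D3(BJ)/def2-SVP in the gas phase, in free energy (low modes after Grimme, 1 M), above the reactant at its lowest located minimum.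

We can also ask for these shifts on the smaller setting. In the calculation, at B3LYP-D3(BJ)/def2-SVP in the gas phase, enthalpy in place of electronic energy lowers the barrier, counted from the reactant at its lowest located minimum, by 1.4 kcal/mol. For the free energy, at B3LYP-D3(BJ)/def2-SVP in the gas phase, free energy (harmonic, 1 atm) in place of electronic energy moves the barrier, counted from the reactant at its lowest located minimum, by 0.9 kcal/mol: the two values count as about the same.

Now we leave the structures where they are and change the method. With the saddle point and the minima on both sides kept as optimised at B3LYP-D3(BJ)/def2-SVP, the barrier in electronic energy above the reactant at its lowest located minimum in the gas phase comes to 17.9 kcal/mol at B3LYP-D3(BJ)/def2-SVP, 16.6 kcal/mol at B3LYP-D3(BJ)/def2-TZVP, 17.4 kcal/mol at M06-2X/6-311+G(d,p), 16.5 kcal/mol at PBE0-D3(BJ)/def2-TZVP and 13.6 kcal/mol at ωB97M-V/def2-TZVP. We take the comparisons one at a time. To begin, with B3LYP-D3(BJ)/def2-SVP as the reference, B3LYP-D3(BJ)/def2-TZVP//B3LYP-D3(BJ)/def2-SVP gives a barrier, counted from the reactant at its lowest located minimum, that is 1.3 kcal/mol lower, in electronic energy in the gas phase. Likewise, with B3LYP-D3(BJ)/def2-SVP as the reference, PBE0-D3(BJ)/def2-TZVP//B3LYP-D3(BJ)/def2-SVP gives a barrier, counted from the reactant at its lowest located minimum, that is 1.4 kcal/mol lower, in electronic energy in the gas phase. In the same comparison, with B3LYP-D3(BJ)/def2-SVP as the reference, M06-2X/6-311+G(d,p)//B3LYP-D3(BJ)/def2-SVP moves the barrier, counted from the reactant at its lowest located minimum, by no more than 0.5 kcal/mol, in electronic energy in the gas phase: the two values count as about the same.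

Where does the step lead? The step ends with a -50.1 kcal/mol reaction energy at ωB97M-V/def2-TZVP//B3LYP-D3(BJ)/def2-SVP in the gas phase, in electronic energy, between the minima at the two ends of the path. We also write a -37.0 kcal/mol reaction energy at B3LYP-D3(BJ)/def2-SVP in the gas phase, in electronic energy, between the minima at the two ends of the path.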